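`[N-:9]=[N+:6]=[O:2].CC(=O)O[C:3]1=[CH:7]CCCC1`

An acetate group stands on C3 of the ring alkene `CC(=O)O[C:3]1=[CH:7]CCCC1`: its single-bonded oxygen joins C3, which also carries a ring methylene and is doubly bonded to C7, and C7 bears one hydrogen and a ring methylene of its own. The partner is `[N-:9]=[N+:6]=[O:2]`, a chain of three atoms with N9 at one end, O2 at the other and N6 between them. The product side shows the fused bicyclic molecule `CC(=O)O[C@:3]12CCCC[C@H:7]1[O:2][N:6]=[N:9]2`. As drawn, from left to right, this step is a 1,3-dipolar cycloaddition of nitrous oxide to an alkene.

On the left, N6 carries a formal positive charge and N9 a formal negative charge, with a double bond drawn on each side of N6. The product is drawn with no formal charge. Two bonds are new on the right: O2-C7 forms, joining the oxygen end of the chain to the alkene carbon that bears hydrogen, and N9-C3 forms, joining the nitrogen end to the carbon that bears the acetate group. C7-C3 drops to a single bond, and O2-N6 drops to a single bond. The new ring holds five atoms, two carbons, one oxygen and two nitrogens, and shares C3 and C7 with the carbocycle of six atoms. Both C3 and C7 are drawn as stereocentres in the product.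

A reaction energy is the difference between the separate, relaxed molecules of the two sides; all energies are electronic energies in the gas phase; the two levels differ in how the energy is computed, not in the structures: the geometries are those of B3LYP-D3(BJ)/def2-SVP. This step's reaction energy reads -0.3 kcal/mol at B3LYP/def2-SVP and -6.7 kcal/mol at B3LYP-D3(BJ)/def2-SVP: a shift of -6.4 kcal/mol. For this class (152 counted steps), the median shift is -5.1 kcal/mol and eight of ten fall between -6.3 kcal/mol and -3.9 kcal/mol; among those counted, this step lies under that span. On a further step of the class, take 5.1 kcal/mol off the value at B3LYP/def2-SVP, and the result estimates that step's reaction energy at B3LYP-D3(BJ)/def2-SVP, allowing 1.2 kcal/mol (how far that span reaches from its median); that margin is on the change of level alone. Applied to this step, the rule turns -0.3 kcal/mol into -5.4 kcal/mol (less 5.1 kcal/mol); at B3LYP-D3(BJ)/def2-SVP the calculation gives -6.7 kcal/mol, a gap of 1.3 kcal/mol, outside the margin.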